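The bonds to make and break stand in the reaction `CC(C)(C)[C@:8]1([N+:2](=[O:7])[O-:5])CCC[CH2:6]1>>CC(C)(C)[C:8]1=[CH:6]CCC1.[N:2](=[O:7])[OH:5]`: H6-O5 forms, while H6-C6 and C8-N2 break.

The step drawn here, read from left to right, is a five-centre loss of nitrous acid from a nitroalkane.

What is the reactant? It is a saturated ring of five carbons, and C6 and C8 are neighbours in that ring. C8 carries no hydrogen. It bears the tert-butyl group and, through N2, the nitro group, and its two remaining bonds are ring bonds, one to C6 and one to a ring methylene.

Where does the hydrogen come from? H6 sits on C6, the ring neighbour of the carbon that bears the nitro group. C6 is a methylene carbon, with H6 and one further hydrogen on it.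

Where does that hydrogen end up? The nitro group offers two oxygens. O5 is drawn with the formal negative charge and a single bond to N2, O7 with a double bond to N2, and N2 bears the formal positive charge. H6 ends on O5.

What becomes of the ring? C6-C8 rises to a double bond, and the ring of five carbons is now a cyclopentene. Outside the ring, C8 now bears the tert-butyl group alone, and C6 bears one hydrogen.

What becomes of the nitro group? It leaves as nitrous acid, in which N2 is drawn with a double bond to O7 and a single bond to O5, and O5 bears the former H6.

What stays as it was? The tert-butyl group and the three other ring carbons keep all their bonds. Both products are neutral as drawn.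

Barriers from the reactant at its lowest located minimum, in electronic energy, in the gas phase, on geometries optimised at B3LYP-D3(BJ)/def2-SVP.

-1.5 kcal/mol: by so much this step's barrier moves from M06-2X/def2-TZVP, 40.8 kcal/mol, to ωB97M-V/def2-TZVP, 39.3 kcal/mol.

Among the 37 steps of its class computed alike the median move is -1.5 kcal/mol; between -1.8 kcal/mol and -1.2 kcal/mol lie eight of ten: this step lies inside that span.

Add the class's median to a barrier at M06-2X/def2-TZVP: in eight of ten or more of these steps the sum lay within 0.3 kcal/mol of the barrier at ωB97M-V/def2-TZVP; on a next step of the class allow for as much.

On this step itself 40.8 kcal/mol with the median added gives 39.3 kcal/mol, 0.0 kcal/mol from the 39.3 kcal/mol at ωB97M-V/def2-TZVP: within that allowance; taken as it is, the barrier at M06-2X/def2-TZVP misses that at ωB97M-V/def2-TZVP by 1.5 kcal/mol; this step is itself among the 37 steps counted.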